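Bonds to be made and broken in `O=[S:10]1(=O)[CH2:2][CH:1]=[CH:6][CH:7]=[C:3](c2ccccn2)[CH2:8]1>>O=[S:10]=O.c1ccc([C:3](/[CH:7]=[CH:6]\[CH:1]=[CH2:2])=[CH2:8])nc1`: C2-S10 and C8-S10 are the two that break, and the list of new sigma bonds is empty. The step drawn here, read from left to right, is a cheletropic loss of sulfur dioxide from a 2,7-dihydrothiepine 1,1-dioxide to a hexa-1,3,5-triene whose middle double bond is cis along the chain.

The reactant is a seven-membered ring, running S10, C2, C1, C6, C7, C3, C8 and back to S10. S10 is a sulfone sulfur: it carries two doubly bonded oxygens and is singly bonded to the ring carbons C2 and C8. C2 and C8 are methylene carbons, each with two hydrogens. C1 and C6 share one ring double bond, and C7 and C3 share the other, with the single bond C6-C7 linking them into a conjugated diene. C1, C6 and C7 each bear one hydrogen. C3 bears the ring's one substituent, a pyridine ring attached through the carbon next to its nitrogen.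

Two molecules come out of the step. One is sulfur dioxide, S10 with its two oxygens and no carbon. The other is an open chain running from C2 to C8. In that chain, C2-C1 rises to a double bond, C6-C7 rises to a double bond and C3-C8 rises to a double bond, while C1-C6 drops to a single bond and C7-C3 drops to a single bond. C2 and C8 are now methylene ends, and C8 is attached to the carbon that bears the pyridine ring.

Electronic energies in the gas phase, barriers from the reactant at its lowest located minimum; both levels on geometries from B3LYP-D3(BJ)/def2-SVP. The barrier of this step: 18.6 kcal/mol at B3LYP/def2-SVP; 20.0 kcal/mol at B3LYP-D3(BJ)/def2-SVP; the move, +1.4 kcal/mol. Its class, 109 steps computed alike, has a median of +1.6 kcal/mol for that change, with eight of ten from +0.8 kcal/mol to +1.8 kcal/mol: this step lies inside that span. What carries over to a next step computed alike is the barrier at B3LYP/def2-SVP plus the class's median, with an allowance of 0.8 kcal/mol, as an estimate of the barrier at B3LYP-D3(BJ)/def2-SVP: in the class itself that held for eight of ten or more of the steps. With nothing added this step's barriers at B3LYP/def2-SVP and at B3LYP-D3(BJ)/def2-SVP lie 1.4 kcal/mol apart; the class's median added gives a sum of 20.2 kcal/mol, 0.2 kcal/mol away: within the allowance. This step is one of the 109 steps counted. With the geometries unchanged, a better level, ωB97M-V/def2-TZVP, gives this step a barrier of 36.9 kcal/mol.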